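The bond to be made in `Fc1cccc([C:8](/[CH:6]=[CH:9]\[CH:4]=[CH2:2])=[CH:11]/[CH:5]=[CH2:10])c1>>Fc1cccc([C:8]2=[CH:6]/[CH:9]=[CH:4]\[CH2:2][CH2:10]/[CH:5]=[CH:11]\2)c1` is C2-C10, and the drawing shows no bond lost outright. Along the chain the double bonds C2-C4, C9-C6, C8-C11 and C5-C10 each drop to a single bond, while C4-C9, C6-C8 and C11-C5 each rise to a double bond.

C2 and C10 are the two methylene ends of the chain. The ring bearing fluorine stands on C8, an inner atom of that chain, and neither end carries a substituent. The product holds an eight-membered ring.

How close have the two ends come at the saddle point? The optimised structure has C2-C10 measuring 2.34 Å at the transition state, against C2-C10 measuring 1.53 Å at the product end of the path.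

The charges are IAO charges and the bond orders are of Wiberg's kind, in the IAO basis, at B3LYP-D3(BJ)/def2-SVP. How much of its change has the new bond made by then? The calculation finds a C2-C10 bond order of 0.30 at the transition state, and C2-C10 has made 28% of its change in bond order.

What of the other bonds along the chain? For the double bonds at its two ends there stand a C2-C4 bond order of 1.55 and a C5-C10 bond order of 1.55. The inner pair of double bonds comes out with a C9-C6 bond order of 1.52 and a C8-C11 bond order of 1.45. The drawn single bonds carry a C4-C9 bond order of 1.33, a C6-C8 bond order of 1.29 and a C11-C5 bond order of 1.34.

Where between reactant and product does this structure lie? The saddle point is early.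

The step drawn here, read from left to right, is an 8 pi electrocyclic ring closure of an octatetraene. The barrier is counted from the lowest conformer of the tetraene; the reactant end of the computed path is a coiled form of the chain that lies above that conformer, so a height counted from that end is smaller and is not the barrier of the reaction.

How high is the climb? Unless the sentence names something else, read every energy as electronic energy at ωB97M-V/def2-TZVP on geometries from B3LYP-D3(BJ)/def2-SVP in the gas phase and every barrier as measured from the reactant at its lowest located minimum. In the calculation the step faces a barrier that comes to 16.7 kcal/mol in electronic energy above the reactant at its lowest located minimum at ωB97M-V/def2-TZVP//B3LYP-D3(BJ)/def2-SVP in the gas phase.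

And where does it finish? The step closes with a -16.5 kcal/mol reaction energy in electronic energy between the reactant and the product, each at its lowest located minimum at ωB97M-V/def2-TZVP//B3LYP-D3(BJ)/def2-SVP in the gas phase.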